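What does the step `C/[N:2]=[N+:1](\C)[N-:8]C.C[CH:9]=[CH2:6]>>C[N:2]1[N:1](C)[N:8](C)[C@@H:9](C)[CH2:6]1` do to its bonds, and where does it stand among the steps of its class?

A methyl group sits on each of the three nitrogens of `C/[N:2]=[N+:1](\C)[N-:8]C`, at N2, N1 and N8, and one sits on C9 of `[CH2:6]=[CH:9]C`, next to the double bond, while C6 is a methylene end. As drawn, from left to right, this step is a 1,3-dipolar cycloaddition of an azimine to an alkene. In the azimine, N2 is doubly bonded to N1, which bears the formal positive charge, and N1 is singly bonded to N8, which bears the formal negative charge. The alkene has its double bond between C6 and C9. The product `C[C@H:9]1[CH2:6][N:2](C)[N:1](C)[N:8]1C` is one uncharged molecule, a ring of five atoms in the sequence N2, N1, N8, C9, C6. Two bonds are new: N2-C6 forms at the methylene end, and N8-C9 forms at the carbon with the methyl group. No bond breaks. N2-N1 drops to a single bond, and C6-C9 drops to a single bond. C9 is a stereocentre in the product as drawn, with one hydrogen beside its methyl group.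

The two levels differ in how the energy is computed, not in the structures: the geometries are those of B3LYP-D3(BJ)/def2-SVP; a reaction energy is the difference between the separate, relaxed molecules of the two sides; the energies are electronic, in the gas phase. The reaction energy of this step is -21.1 kcal/mol at B3LYP/def2-SVP, -28.8 kcal/mol at B3LYP-D3(BJ)/def2-SVP: a shift of -7.7 kcal/mol. Among the 232 steps counted for this class, shifts run from -10.9 kcal/mol to -7.8 kcal/mol in eight cases of ten, with a median of -9.4 kcal/mol; this step is among those counted and lies over that span. On a further step of the class, take 9.4 kcal/mol off the value at B3LYP/def2-SVP, and the result estimates that step's reaction energy at B3LYP-D3(BJ)/def2-SVP, allowing 1.6 kcal/mol, as far as that span reaches from the median; such a margin covers the move from one level to the other and says nothing of the error left at the second. This step by the rule: -21.1 kcal/mol less 9.4 kcal/mol comes to -30.5 kcal/mol; the calculation at B3LYP-D3(BJ)/def2-SVP has -28.8 kcal/mol; the difference, 1.7 kcal/mol, is outside the margin.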